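Which bonds change, and between which labelled atoms, in the step `O=[c:3]1[o:8][c:6](-c2ccccc2)[n:2][n:5]1-c1ccco1>>O=[C:3]=[O:8].c1ccc([C:6]#[N+:2][N-:5]c2ccco2)cc1`?

As drawn, from left to right, this step is a loss of carbon dioxide from a 1,3,4-oxadiazol-2(3H)-one to a nitrile imine.

Two bonds have to break, C6-O8 and N5-C3, and no bond has to be made between atoms that start apart. The reactant is a five-membered ring built from C3, O8, C6, N2 and N5. C3 is a carbonyl carbon: it carries an oxygen outside the ring by a double bond, and within the ring it is bonded to O8 and N5. C6 bears a phenyl group and is drawn with a double bond to N2. N5 bears a furan ring, attached through the furan carbon next to the furan oxygen. N2 carries no substituent. Cutting the ring at the two breaking bonds gives two fragments. One holds C3, O8 and the carbonyl oxygen; this fragment is carbon dioxide, and in it C3-O8 rises to a double bond. The other is an open chain of C6, N2 and N5, with the phenyl group at its C6 end and the furan ring at its N5 end. In this chain C6-N2 is drawn as a triple bond. N2 carries a formal positive charge and N5 a formal negative charge, and these two formal charges cancel across the chain.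

Each barrier stands above the reactant at its lowest located minimum; all barriers rest on electronic energies from B3LYP-D3(BJ)/def2-SVP; every structure stays as optimised in the gas phase; a solvent model changes the energy alone. For this step the calculation gives a barrier of 48.8 kcal/mol in a conductor-like polarizable continuum model of acetonitrile and of 49.1 kcal/mol in the SMD (solvation model based on density) continuum model of acetonitrile, and the shift is +0.3 kcal/mol. Looking at all 111 counted steps of this class, eight of ten shifts lie from +0.2 kcal/mol to +0.8 kcal/mol, around a median of +0.5 kcal/mol; this step belongs to those counted and lies within that span. Should a further step of the class come up, add 0.5 kcal/mol to the value in the conductor-like model of acetonitrile, and the result estimates that step's barrier in the SMD model of acetonitrile, the margin being 0.3 kcal/mol, the span's greatest distance from the median; the margin speaks of the shift alone and leaves open whether either model is right; with 0.3 kcal/mol of margin on 0.5 kcal/mol, eight cases of ten share the sign of the shift, while its size runs from +0.2 kcal/mol to +0.8 kcal/mol. On the present step 48.8 kcal/mol plus 0.5 kcal/mol comes out at 49.3 kcal/mol, and the calculation in the SMD model of acetonitrile has 49.1 kcal/mol, so that 0.2 kcal/mol lies between the two, inside the margin; without the 0.5 kcal/mol of the rule the gap is 0.3 kcal/mol. On the same geometries the more reliable ωB97M-V/def2-TZVP puts this step's gas-phase barrier 7.1 kcal/mol higher than B3LYP-D3(BJ)/def2-SVP does.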